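An isopropyl group sits on the benzene ring of molecule A, `C[CH:5]([c:4]1ccc[cH:3][c:2]1-[c:8]1[cH:7]ccc2[nH]c(c[c:6]12)C(=O)NC[C@H](C(O)=O)N)C`, and the partner ring is the benzene half of an indole. Molecule B, `c1ncn(c1)[C@@H:9](c1ccc(Cl)cc1Cl)[c:11]1[c:12]([cH:15][nH]c1)-[c:10]1[cH:14]cc(c2[c:13]1cccc2)Cl`, holds a pyrrole that carries a carbon bearing an imidazole and a dichlorophenyl ring, and its partner ring belongs to a chloronaphthalene. Each shows the passage of two joined aromatic rings through a common plane. You are looking at one motion in two settings. Both energies and geometries stem from OrbMol v2, a neural network potential. What stands at each axis? Of the four atoms beside the axis of molecule A, C3 bears a hydrogen, C4 bears a branched alkyl carbon, C7 bears a hydrogen and C6 belongs to a fused ring. Around C12-C10 of molecule B, C13 belongs to a fused ring, C14 bears a hydrogen, C11 bears a branched alkyl carbon and C15 bears a hydrogen. In both drawings the ring with the branch meets a ring with a fusion. What differs at the moving part? The branch stands on a benzene ring in molecule A and on a pyrrole in molecule B, and the branch carbon holds two methyl groups in the first and two ring groups in the second. These molecules differ in more than the groups beside the axis. Molecule A carries an amide chain ending in an amino acid on its indole, and molecule B carries chlorine atoms on its naphthalene and on its phenyl ring.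

Now follow the turn, and keep your eye on the hydrogens. In molecule A, H5 sits on the isopropyl carbon attached to C4, and H7 sits on C7. How do the rings pass? At the saddle point C4 of molecule A faces C7 and C3 faces C6. At the transition state, where C4 of molecule A meets C7, H5···H7 is down to 1.72 Å. At the saddle point the twist of one ring against the other of molecule A comes to 1°; it is about 70° in the form it leaves and about 75° in the form it reaches. Turn to molecule B, where H9 sits on the branch carbon attached to C11, and H14 sits on C14. How do its rings pass? At the transition state C11 of molecule B faces C14 and C15 faces C13. Where C11 of molecule B passes C14, the nearest approach is H9···H14 at 1.86 Å. The angle between the two ring planes of molecule B moves from about 65° through 6° at the saddle to about 70°. One saddle point was computed for each molecule, and more may exist. You have now taken both pairs of rings over the top, and the energies remain. The potential was trained to match ωB97M-V with def2-TZVPD. Read the climb from the bottom. Barriers start from the starting form, as gas-phase electronic energy. The calculation gives a barrier of 18.9 kcal/mol for molecule A and a 13.7 kcal/mol barrier for molecule B. A single starting conformer stands behind each barrier. What about the two ends of each turn? End minus start of molecule A is 0.8 kcal/mol, too little to call one the lower. The end minus the start of molecule B is 0.1 kcal/mol, too little to call one the lower. Which molecule asks for the steeper climb? The barrier of molecule A is 5.2 kcal/mol higher than that of molecule B.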